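`Br[C:7]([CH2:5][CH2:3][CH:8]=[CH2:6])=[CH2:2]`

Two bonds must change hands: C6-C2 forms and C3-C5 breaks. Read the labelled reactant `Br[C:7]([CH2:5][CH2:3][CH:8]=[CH2:6])=[CH2:2]` beside the labelled product `Br[C:7](=[CH2:5])[CH2:2][CH2:6][CH:8]=[CH2:3]`. C7 carries the bromine and a terminal methylene, C2. The chain runs from C7 through C5 and C3 to C8, which ends in the methylene C6. Joining C6 to C2 closes a ring of six reacting atoms, and the calculation finds this ring in a boat shape at the transition state. Within that ring C8-C3 rises to a double bond and C5-C7 rises to a double bond, while C6-C8 drops to a single bond and C7-C2 drops to a single bond. Stripped of its labels, the product is again `C=CCCC(=C)Br`, the same molecule as the reactant.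

How high is the saddle point, and what has to be named before a height means anything? A convention comes first: energies are given in electronic energy at ωB97M-V/def2-TZVP//B3LYP-D3(BJ)/def2-SVP in the gas phase, unless something else is named, and a barrier is counted from the reactant at its lowest located minimum. On those terms the calculation gives a barrier of 44.0 kcal/mol in electronic energy above the reactant at its lowest located minimum at ωB97M-V/def2-TZVP//B3LYP-D3(BJ)/def2-SVP in the gas phase.

What does the vibrational ground state do to it? According to the calculation, going from electronic energy to electronic energy with zero-point energy lowers the barrier, counted from the reactant at its lowest located minimum, by 1.2 kcal/mol. And the thermal terms? The calculation finds that going from electronic energy to enthalpy lowers the barrier, counted from the reactant at its lowest located minimum, by 1.7 kcal/mol. What remains once entropy is counted? The answer from the calculation is a barrier of 44.3 kcal/mol in free energy (harmonic, 1 atm) above the reactant at its lowest located minimum at ωB97M-V/def2-TZVP//B3LYP-D3(BJ)/def2-SVP in the gas phase.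

Do the softest vibrations deserve harmonic treatment? In the treatment after Grimme, the entropy of every vibration is placed between that of a harmonic oscillator and that of a free rotor, closer to the rotor the softer the vibration is, while zero-point energy and enthalpy stay harmonic. With it the calculation gives a barrier of 43.7 kcal/mol in free energy (low modes after Grimme, 1 atm) above the reactant at its lowest located minimum at ωB97M-V/def2-TZVP//B3LYP-D3(BJ)/def2-SVP in the gas phase. Does the standard state matter for a step with one molecule on either side? The calculation gives a barrier of 43.7 kcal/mol in free energy (low modes after Grimme, 1 M) above the reactant at its lowest located minimum at ωB97M-V/def2-TZVP//B3LYP-D3(BJ)/def2-SVP in the gas phase.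

What if the geometry is kept and only the level is exchanged? In the calculation, the same saddle point gives a barrier in electronic energy above the reactant at its lowest located minimum in the gas phase of 38.2 kcal/mol at B3LYP-D3(BJ)/def2-SVP, 45.3 kcal/mol at ωB97M-V/def2-SVP, 45.2 kcal/mol at ωB97X-D/def2-SVP and 44.0 kcal/mol at ωB97M-V/def2-TZVP. Against the geometry's own level, going from B3LYP-D3(BJ)/def2-SVP to ωB97M-V/def2-SVP//B3LYP-D3(BJ)/def2-SVP, in electronic energy in the gas phase, raises the barrier by 7.1 kcal/mol. For the other functional, going from B3LYP-D3(BJ)/def2-SVP to ωB97X-D/def2-SVP//B3LYP-D3(BJ)/def2-SVP, in electronic energy in the gas phase, raises the barrier by 7.0 kcal/mol.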